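Let us put the step on the board: `FC(c1cc(nc(C(C)(C)C)n1)N1CCN(CC1)CCCCn1c(=O)cc([c:7]c1)OC[CH:9]=[CH2:1])(F)F>>n1c(C(F)(F)F)cc(nc1C(C)(C)C)N1CCN(CC1)CCCCn1c[c:7]2[CH2:1][CH:9]COc2cc1=O`. We have one bond to make, C1-C7, and no bond to break outright. C1-C9 becomes a single bond. Let us read the atoms. C7 sits in the pyridone ring, carries no hydrogen and has an open valence. One neighbour of C7 bears the ring oxygen substituent, and that oxygen leads through a methylene group to C9. C9 carries one hydrogen, and C1 is the methylene end of the allyl group. In the product, C7 and C1 are bonded, a new ring has closed, and the open valence sits on C9. The butyl chain on the ring nitrogen carries a piperazine and then a pyrimidine with its tert-butyl and trifluoromethyl groups, and none of those atoms is on or next to C1, C7 or C9. The drawing shows an attack of an aryl radical on an allyl group that makes a six-membered ring.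

What do we ask of the transition state? How close do C1 and C7 come there? And does C1-C9 look like the double bond of the reactant or like the single bond of the product? The calculation returns C1-C7 of length 2.36 Å in the transition state, next to a C1-C9 distance of 1.34 Å at the transition state. Beside that number we write a C1-C9 distance of 1.33 Å at the reactant end of the path and a C1-C9 distance of 1.48 Å at the end of the path. The new bond gets a C1-C7 distance of 1.51 Å at the path's end.

Now the energies: how high does the barrier lie, and where does the step finish? Behind the energies and structures stands OrbMol v2 (a neural network potential). For the board, barriers count from the minimum on the reactant side, as gas-phase electronic energy. The climb comes out as a 3.2 kcal/mol barrier. For the step as a whole we note a reaction energy that comes to -42.3 kcal/mol from one end of the path to the other. One initial conformer lies behind the barrier. The potential mimics ωB97M-V/def2-TZVPD.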